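Let us begin with what the forecaster could see. It had the two drawn structures, `COC(=O)[C:2]([CH2:9][O:4][CH:6]=[CH2:8])=[CH2:5]` going to `COC(=O)[C:2](=[CH2:9])[CH2:5][CH2:8][CH:6]=[O:4]`, the list of bonds that change, and the level and medium that were asked for. It had no energy, no length and no bond order from any calculation.

What do the drawings alone tell you? C8-C5 forms and O4-C9 breaks. C6-O4 rises to a double bond, and C9-C2 rises to a double bond as well. C8-C6 drops to a single bond, and C2-C5 drops to a single bond. The six reacting atoms C5, C2, C9, O4, C6 and C8 make up a ring, and the methyl ester group stands on C2, the middle carbon of the three-carbon unit.

How did the forecaster get from there to numbers? The forecaster pictured a chair-like ring of these six atoms. It reasoned that the unsubstituted ether would set the scale for the barrier. The forecaster thought that the ester group could conjugate with the delocalized character developing at C2, and that this should take a small amount off the barrier. It reasoned that the same conjugation would let the breaking carbon-oxygen bond stretch further while the new carbon-carbon bond would still be long. The forecaster judged that a group at the middle position should act only weakly on either end of the ring. It expected both bond changes to be about equally advanced, and so it guessed a central transition state.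

Now to the calculation, geometry to begin with. The reacting atoms form a ring of six atoms in a chair shape, and the path runs in one stage. The saddle point shows C8-C5 at 2.22 Å and O4-C9 at 1.81 Å at the transition state. For scale, the path has an O4-C9 distance of 1.42 Å at the reactant end of the path and a C8-C5 distance of 1.54 Å at the product end of the path.

How far have the bonds changed? A word on definitions: the charges are IAO charges and the bond orders are of Wiberg's kind, in the IAO basis, at B3LYP-D3(BJ)/def2-SVP. At the saddle point the calculation gives a bond order of 0.37 for C8-C5 at the transition state and a bond order of 0.51 for O4-C9. In terms of progress, C8-C5 has covered 37% of the way to its product bond order, and O4-C9 has covered 45% of the way to its product bond order. The calculation also gives a synchronicity of 0.90 at the transition state.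

How high is the climb? You need the convention for that: what follows is electronic energy at ωB97M-V/def2-TZVP on geometries from B3LYP-D3(BJ)/def2-SVP in the gas phase wherever nothing else is named, with each barrier counted from the reactant at its lowest located minimum. The calculation gives a barrier of 29.7 kcal/mol in electronic energy above the reactant at its lowest located minimum at ωB97M-V/def2-TZVP//B3LYP-D3(BJ)/def2-SVP in the gas phase. The product side comes with a reaction energy of -18.2 kcal/mol in electronic energy between the separate, relaxed molecules of the two sides at ωB97M-V/def2-TZVP//B3LYP-D3(BJ)/def2-SVP in the gas phase.

That leaves the verdicts, guess by guess. On the barrier: the blind forecast of 27.5 kcal/mol for the barrier in electronic energy above the reactant at its lowest located minimum at ωB97M-V/def2-TZVP//B3LYP-D3(BJ)/def2-SVP in the gas phase came out 2.2 kcal/mol too low. On the forming bond: the blind forecast of 2.25 Å for C8-C5 at the transition state came out 0.03 Å too long, which counts as a hit. On the breaking bond: the forecast of 1.95 Å for O4-C9 came out 0.14 Å too long, which counts as a hit. On the place of the saddle point along the path: the blind forecast that the transition state would be central holds: the transition state is central.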